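`C[N+:8](=[CH2:1])[N-:7]C(=O)C(F)(F)F.C1COC([C:3]#[CH:9])O1`

The bonds to be made are C1-C3 and N7-C9, and the drawn reaction is what a sceptic checks them against: `C[N+:8](=[CH2:1])[N-:7]C(=O)C(F)(F)F.C1COC([C:3]#[CH:9])O1>>C[N:8]1[CH2:1][C:3](C2OCCO2)=[CH:9][N:7]1C(=O)C(F)(F)F`. No bond is drawn as broken outright. C1-N8 drops to a single bond, and C3-C9 goes from triple to double. As drawn, from left to right, this step is a 1,3-dipolar cycloaddition of an azomethine imine to an alkyne.

Check the azomethine imine atom by atom. N8 carries the formal positive charge, a methyl group and the double bond to the methylene carbon C1. N7, bonded to N8, carries the formal negative charge and an acyl group with a trifluoromethyl end. Now the alkyne. It carries a five-membered ring with two oxygen atoms. That ring is bonded to C3, and C9 bears one hydrogen. C1 has to reach C3 and N7 has to reach C9, so N8, C1, C3, C9 and N7 close a new ring. The methyl group stays on N8 and the acyl group stays on N7 on both sides of the arrow, and the ring on C3 stays too.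

A drawing is silent on distances and heights, and a sceptic asks for both. To pin the terms down, here the level is B3LYP-D3(BJ)/def2-SVP in the gas phase, energies are told in electronic energy and a barrier is measured from the complex of the two partners, save where something else is named. The charges are IAO charges and the bond orders are of Wiberg's kind, in the IAO basis.

Take C1 and C3, then N7 and C9: how far apart are they, and at what energy? At 2% of the stretch of the path in which the bonds change, the electronic energy at B3LYP-D3(BJ)/def2-SVP in the gas phase is 5.6 kcal/mol above the complex of the two partners, with C1-C3 at 2.71 Å (bond order 0.06), N7-C9 at 2.59 Å (0.07).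

Where does the transition state lie? The transition state comes at 36% of the stretch of the path in which the bonds change. How high does it stand? In the calculation it comes out as a 10.6 kcal/mol barrier above the complex of the two partners, in electronic energy at B3LYP-D3(BJ)/def2-SVP in the gas phase. Beside it stands a 13.6 kcal/mol barrier above the complex of the two partners, in electronic energy at ωB97M-V/def2-TZVP//B3LYP-D3(BJ)/def2-SVP in the gas phase.

How do C1-C3 and N7-C9 stand at that point? At 36% of the stretch of the path in which the bonds change, the electronic energy at B3LYP-D3(BJ)/def2-SVP in the gas phase is 10.6 kcal/mol above the complex of the two partners, with C1-C3 at 2.19 Å (bond order 0.31), N7-C9 at 2.31 Å (0.24). And how much of their change in bond order have the two forming bonds made there? The two forming bonds have made 26% of their change in bond order at the transition state, on average: by that measure (under 40% early, over 60% late) it is early; where it lies on the way, in per cent of the stretch, is another measure. The path has a single stage.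

What bond orders do C1-C3 and N7-C9 carry near the close of the stretch? At 98% of the stretch of the path in which the bonds change, the electronic energy at B3LYP-D3(BJ)/def2-SVP in the gas phase is 34.7 kcal/mol below the complex of the two partners, with C1-C3 at 1.53 Å (bond order 0.97), N7-C9 at 1.53 Å (0.99).

And from the point at 98% of that stretch the energy has 23.0 kcal/mol yet to fall to the minimum at the product end of the path. The step as a whole has a reaction energy that comes to -57.7 kcal/mol between the minima at the two ends of the path, in electronic energy at B3LYP-D3(BJ)/def2-SVP in the gas phase.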